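`FC(F)(F)c1cccc[n:4]1.Clc1ccc([C:2](=[O:1])[O:3][OH:7])cc1`

Which of the bonds N4-O7, H7-O1, O7-H7 and O7-O3 have to be made and which have to be broken in `FC(F)(F)c1cccc[n:4]1.Clc1ccc([C:2](=[O:1])[O:3][OH:7])cc1>>FC(F)(F)c1cccc[n+:4]1[O-:7].Clc1ccc([C:2]([OH:1])=[O:3])cc1`?

As drawn, from left to right, this step is an oxidation of a pyridine at nitrogen to its N-oxide by a peracid.

N4-O7 and H7-O1 are the new bonds on the product side, and O7-H7 and O7-O3 are gone from it. O7 passes from O3 to N4, and H7 passes from O7 to O1.

Two molecules stand on the left. One is `FC(F)(F)c1cccc[n:4]1`, a pyridine with a six-membered ring. Its ring nitrogen is N4, which is neutral and has two ring neighbours and no oxygen attached. The ring carbon next to N4 carries a trifluoromethyl group. The other molecule is `[O:1]=[C:2]([O:3][OH:7])c1ccc(Cl)cc1`, a peracid, in which a benzene ring bears a chlorine atom para to the carbon that carries the peracid group. In that group, C2 is doubly bonded to O1 and singly bonded to O3. O3 is joined to O7, and O7 is joined to H7.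

Two molecules stand on the right as well. In `[O-:7][n+:4]1ccccc1C(F)(F)F`, O7 is singly bonded to N4 and has no other partner; N4 has a formal positive charge and O7 a formal negative charge. In `[O:3]=[C:2]([OH:1])c1ccc(Cl)cc1`, a carboxylic acid, C2-O1 drops to a single bond, with O1 as the hydroxyl oxygen, and O3-C2 rises to a double bond. Each of the four molecules is neutral overall.

The comparison is of electronic energies in the gas phase; by reaction energy is meant the difference between the separate, relaxed molecules of the two sides; both levels are run on one set of geometries, from B3LYP-D3(BJ)/def2-SVP.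

This step's reaction energy reads -23.5 kcal/mol at B3LYP-D3(BJ)/def2-SVP and -18.4 kcal/mol at ωB97M-V/def2-TZVP; that is a shift of +5.1 kcal/mol.

For this class (58 counted steps), the median shift is +4.1 kcal/mol, with eight of ten between +3.8 kcal/mol and +5.0 kcal/mol; this step, one of those counted, lies over that span.

With a further step of this class in hand, the class's rule gives its reaction energy at ωB97M-V/def2-TZVP as the one at B3LYP-D3(BJ)/def2-SVP plus 4.1 kcal/mol, allowing 0.9 kcal/mol, that span's farthest reach from its median; that margin is on the change of level alone.

Applied to this step, the rule turns -23.5 kcal/mol into -19.4 kcal/mol (plus 4.1 kcal/mol); the value computed at ωB97M-V/def2-TZVP is -18.4 kcal/mol, 1.0 kcal/mol away, outside the margin.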